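In `CC[C:7]([C:6](C)=[O:4])=[C:9](C)[CH3:3]>>CC/[C:7](=[C:6](\C)[OH:4])[C:9](C)=[CH2:3]` the bonds to be made and broken are H3-O4 and H3-C3. The step drawn here, read from left to right, is a [1,5] sigmatropic shift of hydrogen from a methyl group, cis to the carbonyl group, to the oxygen of an enone or enal, giving a dienol.

The reactant is an enone. Its carbonyl carbon C6 carries a methyl group and the oxygen O4, and is joined to C7. C7 carries an ethyl group and stands in a double bond to C9. C9 carries two methyl groups, and C3 is the one that loses H3. C6-O4 drops to a single bond, C7-C6 rises to a double bond, C9-C7 drops to a single bond and C3-C9 rises to a double bond. The product is a dienol: O4 now bears the former H3 as a hydroxyl group, C6 bears that hydroxyl group beside its methyl group, and C3 is a methylene end on C9.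

One level throughout, B3LYP-D3(BJ)/def2-SVP, gas phase, geometries and harmonic frequencies included; in this class one molecule passes through the saddle point; each barrier is taken from the reactant at its lowest located minimum. The zero-point energy is the vibrational energy left at absolute zero; the saddle point's share less the starting point's is added to the electronic barrier. The electronic barrier of this step, 27.1 kcal/mol, becomes 24.1 kcal/mol with zero-point energy: the correction amounts to -3.0 kcal/mol. Counted over 225 of the class's steps, the correction has a median of -2.6 kcal/mol; the middle four fifths reach from -2.8 kcal/mol to -2.5 kcal/mol; the step told here lies under that range. The rule to carry over: electronic barrier less 2.6 kcal/mol gives the barrier with zero-point energy, within 0.2 kcal/mol for at least four in five counted steps. Tried on this step: 27.1 kcal/mol with 2.6 kcal/mol taken off comes to 24.5 kcal/mol; the calculation gives 24.1 kcal/mol: 0.4 kcal/mol off, outside the margin.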